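Start with the drawing: `C[C:1](C)=[CH:4]Br.C[C:8](=[O:3])[O:2][OH:5]>>C[C:1]1(C)[C@@H:4](Br)[O:5]1.C[C:8]([OH:3])=[O:2]`. The alkene carbon C1 carries two methyl groups, and its partner C4 carries one hydrogen and a bromine atom. In the peracid `C[C:8](=[O:3])[O:2][OH:5]`, the oxygen O5 sits at the end of the peroxide chain, bound to O2 and to H5, while O3 is the carbonyl oxygen on C8. The drawing demands that C1-O5 and C4-O5 form, that O5-O2 and O5-H5 break, and that H5-O3 forms, all in the same step. The alkene `C[C:1](C)=[CH:4]OC(F)(F)F` differs in one group: the bromine on C4 gives way to a trifluoromethoxy group, bound through its oxygen. The change sits directly on a reacting atom, C4, which gains a bond to O5.

What should this one group do to the barrier? From the structures, the alkene would be expected to act as the nucleophile and the peracid as the electrophile. The forecaster reasoned that the lone pairs of bromine would mix with the double bond and offset its inductive pull. It reasoned that the fluorines would draw the lone pairs of the trifluoromethoxy oxygen away, and that this group would keep a strong inductive pull. The forecaster concluded that the trifluoromethoxy alkene would be the weaker nucleophile, and it expected the lower barrier for the bromo member, by a gap that it put in figures.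

The level is ωB97M-V/def2-TZVP//B3LYP-D3(BJ)/def2-SVP in the gas phase, the energies are given in electronic energy and a barrier is counted from the separated molecules, unless something else is named. The blind forecast that the bromo member would have the lower barrier does not hold: the barrier in electronic energy above the separated molecules at ωB97M-V/def2-TZVP//B3LYP-D3(BJ)/def2-SVP in the gas phase for the bromo member, 24.9 kcal/mol, is higher than that for the trifluoromethoxy member, 22.6 kcal/mol. In the calculation, the barrier in electronic energy above the separated molecules at ωB97M-V/def2-TZVP//B3LYP-D3(BJ)/def2-SVP in the gas phase of the trifluoromethoxy member lies 2.3 kcal/mol below that of the bromo member. As for the size of the difference, the blind forecast of 1.5 kcal/mol for the gap by which the bromo member would lie below the other, both barriers taken in electronic energy above the separated molecules at ωB97M-V/def2-TZVP//B3LYP-D3(BJ)/def2-SVP in the gas phase, came out 3.8 kcal/mol too large. The barrier in electronic energy above the separated molecules at B3LYP-D3(BJ)/def2-SVP in the gas phase for the trifluoromethoxy member, 10.4 kcal/mol, is lower than that for the bromo member, 12.8 kcal/mol.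

Where does the difference appear at the transition state? The group stands on C4. The next bond to ask about is C4-O5. C4-O5 at the transition state of the trifluoromethoxy member, 2.04 Å, is shorter than that bond at the transition state of the bromo member, 2.16 Å. The partner bond C1-O5 stands on the carbon with the two methyl groups. C1-O5 at the transition state of the trifluoromethoxy member, 2.12 Å, is longer than that bond at the transition state of the bromo member, 1.97 Å. Each member can then be read on its own. C4-O5 at the transition state of the bromo member, 2.16 Å, is longer than C1-O5, 1.97 Å, and C1-O5 at the transition state of the trifluoromethoxy member, 2.12 Å, is longer than C4-O5, 2.04 Å.

Bond orders are Wiberg bond orders in the IAO basis, at B3LYP-D3(BJ)/def2-SVP. With that measure, how far has each bond come? The share of its change in bond order that C1-O5 has made at the transition state of the bromo member, 39%, is larger than that at the transition state of the trifluoromethoxy member, 31%. C4-O5 and C1-O5 are about equally far along at the transition state of the trifluoromethoxy member. The breaking bonds come next. O5-O2 is further along than O5-H5 at the transition state of the bromo member, and at the transition state of the trifluoromethoxy member, O5-O2 is further along than O5-H5. The hydrogen H5 stands between O5 and O3. O5-H5 at the transition state of the bromo member, 1.02 Å, is shorter than H5-O3, 1.60 Å, and O5-H5 at the transition state of the trifluoromethoxy member, 1.02 Å, is shorter than H5-O3, 1.58 Å. At the transition state of the trifluoromethoxy member, H5-O3 and O5-H5 are about equally far along. The two members are about the same in the H5-O3 distance, the O5-H5 distance, the O5-O2 distance, the share of its change in bond order that C4-O5 has made, the share of its change in bond order that H5-O3 has made, the share of its change in bond order that O5-H5 has made and the share of its change in bond order that O5-O2 has made, all at the transition state. The transition state is early in both members.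

Where does the step end? On the product side, the reaction energy in electronic energy between the separate, relaxed molecules of the two sides at ωB97M-V/def2-TZVP//B3LYP-D3(BJ)/def2-SVP in the gas phase for the trifluoromethoxy member, -55.1 kcal/mol, is lower than that for the bromo member, -52.2 kcal/mol.

Does the C4-O5 distance at the transition state go along with the barrier here?

In this pair the lower barrier in electronic energy above the separated molecules at ωB97M-V/def2-TZVP//B3LYP-D3(BJ)/def2-SVP in the gas phase goes with the shorter C4-O5 distance at the transition state.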